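What happens to the atoms in this step, and what does its barrier come to?

Start with the structures as drawn: `C[Se@:5](=[O:4])[C:6](C)(CC1OCCO1)[CH3:7]>>C[Se:5][OH:4].C[C:6](CC1OCCO1)=[CH2:7]`. As drawn, from left to right, this step is a selenoxide syn elimination.

In the reactant, Se5 carries a methyl group, the doubly bonded oxygen O4 and the carbon C6, and it is drawn with a defined configuration. C6 bears Se5, a methyl group, the methyl carbon C7 and a methylene group. That methylene group is bonded to a five-membered ring of three carbons and two oxygens, with both oxygens attached to the same ring carbon. H7 is one of the three hydrogens on C7.

Now read the changes. H7 passes from C7 to O4: H7-O4 forms and H7-C7 breaks. C6-Se5 breaks in the same step, Se5-O4 drops to a single bond, and C7-C6 rises to a double bond. Two molecules come out of the one. In one of them, Se5 carries a methyl group and O4, and O4 carries the former H7. The other is an alkene: C7 is a terminal methylene carbon, and C6 bears a methyl group and the methylene group on the ring.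

The zero of every barrier is the reactant at its lowest located minimum; the level is B3LYP-D3(BJ)/def2-SVP throughout, and the kind of energy is electronic; nothing was optimised in a solvent model: the gas-phase geometries are kept, and the energy in such a model is computed on them as they are. For this step a barrier of 18.3 kcal/mol in a conductor-like polarizable continuum model of acetonitrile stands beside one of 17.9 kcal/mol in the SMD (solvation model based on density) continuum model of acetonitrile: a change of -0.4 kcal/mol. Taking the 148 counted steps of the class together, the barrier shifts by a median of -0.4 kcal/mol, in eight of ten steps by -0.7 kcal/mol to -0.1 kcal/mol; this step, itself counted, lies within that span. As for a further step of this class, to get the barrier in the SMD model of acetonitrile, take 0.4 kcal/mol off the one in the conductor-like model of acetonitrile; the margin on that is 0.3 kcal/mol (so far does the span reach from its median); no error of a continuum model is in that margin, only the spread of the shift; more than half of the median shift is margin here (0.3 kcal/mol of 0.4 kcal/mol): the direction carries to a further step, the size much less so. For the step at hand, 18.3 kcal/mol less 0.4 kcal/mol gives 17.9 kcal/mol, the very value computed in the SMD model of acetonitrile, to the tenth; without the 0.4 kcal/mol of the rule the gap is 0.4 kcal/mol. On the same geometries the more reliable ωB97M-V/def2-TZVP puts this step's gas-phase barrier 8.8 kcal/mol higher than B3LYP-D3(BJ)/def2-SVP does.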